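Notes to self, working this one from the structures. In `O=C1CC[N+:9](=[CH2:3])[N-:8]1` the methylene carbon C3 is bonded to the positively charged ring nitrogen N9, and the negatively charged N8 sits right next to the ring carbonyl. In `C/[CH:2]=[CH:1]\C=O` the double bond C1-C2 carries the formyl group on C1 and the methyl group on C2. The step as drawn: `O=C1CC[N+:9](=[CH2:3])[N-:8]1.C/[CH:2]=[CH:1]\C=O>>C[C@H:2]1[N:8]2C(=O)CC[N:9]2[CH2:3][C@H:1]1C=O`. The step drawn here, read from left to right, is a 1,3-dipolar cycloaddition of an azomethine imine to an alkene. Two bonds form, C3-C1 and N8-C2, and they close a new ring through N9. C3-N9 drops to a single bond, and C1-C2 drops to a single bond. The old ring stays, and the new one shares both nitrogens with it. The saddle point in question is the endo one, with the formyl group s-cis to the C1-C2 double bond.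

So how high is that saddle point? One saddle point can be quoted as several numbers, all correct: which kind of energy goes with which number, and where does the count begin?

Fixing the convention for these notes: unless the sentence names something else, read every energy as electronic energy at ωB97M-V/def2-TZVP on geometries from B3LYP-D3(BJ)/def2-SVP in the gas phase and every barrier as measured from the separated molecules. The bare electronic energy gives this saddle point a barrier of 4.4 kcal/mol in electronic energy above the separated molecules at ωB97M-V/def2-TZVP//B3LYP-D3(BJ)/def2-SVP in the gas phase.

Now go up the ladder of energy kinds, one rung at a time. The zero-point correction gives the same saddle point a barrier of 6.6 kcal/mol in electronic energy with zero-point energy above the separated molecules at ωB97M-V/def2-TZVP//B3LYP-D3(BJ)/def2-SVP in the gas phase. Enthalpy is the next rung, and there the step has a barrier of 5.6 kcal/mol in enthalpy above the separated molecules at ωB97M-V/def2-TZVP//B3LYP-D3(BJ)/def2-SVP in the gas phase. Free energy comes after that, and the harmonic treatment gives a barrier of 21.1 kcal/mol in free energy (harmonic, 1 atm) above the separated molecules at ωB97M-V/def2-TZVP//B3LYP-D3(BJ)/def2-SVP in the gas phase. Switching the low modes to Grimme's treatment, the step shows a barrier of 20.8 kcal/mol in free energy (low modes after Grimme, 1 atm) above the separated molecules at ωB97M-V/def2-TZVP//B3LYP-D3(BJ)/def2-SVP in the gas phase.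

One more choice remains on this rung. The standard state of a free energy for dissolved species is the reference condition at which each species is counted, a fixed concentration in place of the fixed pressure used for a gas. With that reference, the harmonic free energy comes out as a barrier of 19.2 kcal/mol in free energy (harmonic, 1 M) above the separated molecules at ωB97M-V/def2-TZVP//B3LYP-D3(BJ)/def2-SVP in the gas phase. The Grimme treatment on the same reference gives a barrier of 18.9 kcal/mol in free energy (low modes after Grimme, 1 M) above the separated molecules at ωB97M-V/def2-TZVP//B3LYP-D3(BJ)/def2-SVP in the gas phase.

From where is the count made? From the complex, the saddle point has a barrier of 14.0 kcal/mol in electronic energy above the complex of the two partners at ωB97M-V/def2-TZVP//B3LYP-D3(BJ)/def2-SVP in the gas phase. The free-energy count from that zero shows a barrier of 17.6 kcal/mol in free energy (harmonic, 1 atm) above the complex of the two partners at ωB97M-V/def2-TZVP//B3LYP-D3(BJ)/def2-SVP in the gas phase.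

How far apart do the two zeros lie? Counted from the complex of the two partners the barrier in electronic energy at B3LYP-D3(BJ)/def2-SVP in the gas phase is 12.0 kcal/mol higher than counted from the separated molecules. The depth of the complex is no sharp number here: in a double-zeta basis close partners borrow each other's basis functions, and that lowers both the complex and the transition state by a few kcal/mol against the separated molecules.

Where does the step lead? The step closes with a reaction energy that comes to -32.6 kcal/mol in electronic energy between the minima at the two ends of the path at ωB97M-V/def2-TZVP//B3LYP-D3(BJ)/def2-SVP in the gas phase. The same path shows a reaction energy that comes to -26.9 kcal/mol in electronic energy between the minima at the two ends of the path at B3LYP-D3(BJ)/def2-SVP in the gas phase.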